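`COc1cc[n:2]cc1.C[C:9]1(C(F)(F)F)[O:6][O:7]1`

N2-O6, O6-O7 and O6-C9 are the bonds that have to be made or broken in `COc1cc[n:2]cc1.C[C:9]1(C(F)(F)F)[O:6][O:7]1>>COc1cc[n+:2]([O-:6])cc1.C[C:9](C(F)(F)F)=[O:7]`. The step drawn here, read from left to right, is an oxidation of a pyridine at nitrogen to its N-oxide by a dioxirane.

Which of these bonds is new on the product side, and which are gone? N2-O6 forms, and it is the one new bond. O6-O7 breaks and O6-C9 breaks, and O6 passes from its ring on the left side to N2. O7-C9 rises to a double bond.

What are the two molecules on the left? One is a pyridine, a six-membered ring of five carbons and the nitrogen N2, with a methoxy group on the ring carbon opposite N2. The other is the dioxirane, a three-membered ring of C9, O6 and O7, with a methyl group and a trifluoromethyl group on C9.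

What are the two molecules on the right? One is the N-oxide, with a formal positive charge on N2 and a formal negative charge on O6. The other is a ketone, with C9 as its carbonyl carbon and O7 as its carbonyl oxygen.

What sits at the reacting atoms? On the left, N2 has two ring carbons as neighbours and carries no charge and no hydrogen. C9 carries no hydrogen either: its four neighbours are O6, O7, the methyl carbon and the trifluoromethyl carbon. On the right, O6 has N2 as its one neighbour.

One set of geometries, optimised at B3LYP-D3(BJ)/def2-SVP, serves both levels; electronic energies in the gas phase are used throughout; a reaction energy is the difference between the separate, relaxed molecules of the two sides. The reaction energy of this step is -31.0 kcal/mol at B3LYP/def2-SVP, -31.3 kcal/mol at B3LYP-D3(BJ)/def2-SVP: the reaction energy shifts by -0.3 kcal/mol. Among the 36 steps counted for this class, the shift has its median at -0.7 kcal/mol; -1.3 kcal/mol to -0.3 kcal/mol holds eight of ten; among those counted, this step lies at the upper end of that span. On a further step of the class, the class's rule gives that step's reaction energy at B3LYP-D3(BJ)/def2-SVP as the one at B3LYP/def2-SVP less 0.7 kcal/mol, give or take 0.6 kcal/mol (how far that span reaches from its median); that margin is on the change of level alone; in this class the margin exceeds half of the median shift (0.6 kcal/mol against 0.7 kcal/mol): eight of ten counted steps shift the same way, by anything from -1.3 kcal/mol to -0.3 kcal/mol, so the rule gives the direction rather than the size. For this step the rule yields -31.0 kcal/mol less 0.7 kcal/mol, that is -31.7 kcal/mol; at B3LYP-D3(BJ)/def2-SVP the calculation gives -31.3 kcal/mol; the difference, 0.4 kcal/mol, is inside the margin; if the 0.7 kcal/mol is left out, the gap comes to 0.3 kcal/mol, which is less: this step fares better without the rule.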